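The bonds to be made in `[CH:8]#[N+:2][NH-:3].C[C:6](C)=[CH:1]C=O>>C[C:6]1(C)[CH:8]=[N:2][NH:3][C@H:1]1C=O` are C8-C6 and N3-C1, and the bonds to be given up in order are C8-N2 and C6-C1. As drawn, from left to right, this step is a 1,3-dipolar cycloaddition of a nitrile imine to an alkene. The left-hand molecule has three heavy atoms in a chain: C8, N2 and N3. C8 is a terminal carbon that bears one hydrogen and is joined by a triple bond to N2. N2 carries a formal positive charge and bears no hydrogen. N3 carries a formal negative charge and bears one hydrogen. The two formal charges belong to the structure as drawn, and the molecule as a whole is neutral. The right-hand molecule is an aldehyde with a carbon-carbon double bond between C6 and C1. C6 bears two methyl groups and no hydrogen. C1 bears one hydrogen and the formyl group, whose carbon is joined directly to C1. The formyl group lies outside the reacting atoms and is unchanged as drawn.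

The new bonds join the ends of the chain to the ends of the double bond: C8, the carbon end, is joined to C6, the carbon with the two methyl groups, and N3, the nitrogen end, is joined to C1, the carbon with the formyl group. C6-C1 drops to a single bond. C8-N2 drops to a double bond. N2-N3 is drawn as a single bond on both sides, and the drawn product carries no formal charges. No hydrogen changes its atom in the drawn step. What is new in the product is a five-membered ring of C6, C8, N2, N3 and C1, in which C6 has four carbon neighbours and C1 is a stereocentre, drawn with one configuration.

In this class two molecules meet at the saddle point; level, geometries and harmonic frequencies: B3LYP-D3(BJ)/def2-SVP, gas phase; both barriers count from the separated molecules. Added here is the change in zero-point energy, the energy that a molecule's vibrations keep even at absolute zero. 2.7 kcal/mol in electronic energy, 4.3 kcal/mol with zero-point energy: a correction of +1.6 kcal/mol. 176 reactions of the class are counted: their median correction is +1.4 kcal/mol, and four of five run from +0.8 kcal/mol to +1.6 kcal/mol. A margin of 0.6 kcal/mol around the electronic barrier plus 1.4 kcal/mol took in at least four in five of these reactions: keep it for a further reaction. For this reaction the sum is 4.1 kcal/mol, the computed barrier 4.3 kcal/mol: a gap of 0.2 kcal/mol, inside the margin.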